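Let us put the two molecules side by side on the board, `C=[CH:3]C` and `N[NH2:6]`, and begin with what somebody would think who has nothing but these drawings. The forecaster reasoned that four reacting atoms closing into a small ring, with single bonds merely swapping partners, should find no favourable orbital interaction to carry the exchange. It reasoned that the barrier should therefore be very high, and that this height should come from the ring itself and not from the energy balance of the two sides.

Let us note what the drawings require. C3 carries the methyl group, the double bond and H3. N6 carries H6 and the second nitrogen. In the products, `C=[C:3](C)[NH:6]N` and `[H][H]`, C3-N6 forms and H3-H6 forms, while C3-H3 breaks and N6-H6 breaks. The reacting atoms C3, N6, H6 and H3 make up a ring of four at the transition state.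

The forecaster thought that some relief should be available. It reasoned that the lone pair on the hydrazine nitrogen could attack C3, and that the neighbouring double bond could take up the density. It pictured the neighbouring nitrogen as making N6 a somewhat better donor, and it thought the methyl group would count slightly against the reaction. From this balance it guessed its barrier.

On the geometry, the forecaster reasoned that nitrogen must bind before hydrogen can be expelled, so it expected the new carbon-nitrogen bond to be largely made at the transition state. It expected N6-H6 to be noticeably stretched, with H6 reaching toward H3. The forecaster concluded that a transition state with such features should be late.

Bond orders (Wiberg, IAO basis) and IAO charges are ours, at B3LYP-D3(BJ)/def2-SVP on the geometries of the RGD1 data set. The saddle point and the energies are that set's own: electronic energies at B3LYP-D3/TZVP in the gas phase, each side as the set optimised it, each molecule on its own. The set assigned the saddle point to this reaction with a trained classifier, and it reports no path followed from it at a DFT level.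

Now we go round the ring, one side at a time, and we take the new carbon-nitrogen bond as our opening question. The optimised saddle point has C3-N6 at 1.50 Å at the transition state, and the forecast of 1.55 Å for C3-N6 is 0.05 Å longer than the calculated value and counts as a hit. Its bond order tells us how much of a bond that is: we find a C3-N6 bond order of 0.90.

The next side of the ring is the bond from nitrogen to its hydrogen. In the same structure we read N6-H6 at 1.07 Å, and the forecast of 1.35 Å for N6-H6 is 0.28 Å longer than the calculated value. The bond order that goes with it is an N6-H6 bond order of 0.71.

Two sides remain, both involving H3. The saddle point shows C3-H3 at 1.91 Å and H3-H6 at 1.54 Å. In bond orders, the bond order of N6-H6 at the transition state, 0.71, is larger than that of C3-H3, 0.26, and the bond order of H3-H6 at the transition state, 0.14, is smaller than that of C3-N6, 0.90.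

How high does all this sit? The calculation gives an 81.8 kcal/mol barrier above the separate reactants. On that figure, the blind forecast of 95.0 kcal/mol for the barrier lies 13.2 kcal/mol over the calculated value. For the balance of the two sides we have a 10.5 kcal/mol reaction energy. For the way back there is a reverse barrier above the separate products that comes to 71.3 kcal/mol.

What is left on the board is how far each of the four bonds has come. On the two bonds at C3: C3-N6 has made 81% of its change in bond order at the transition state, and C3-H3 has made 72% of its change in bond order. On the two bonds at H6: N6-H6 has made 24% of its change in bond order, and H3-H6 has made 14% of its change in bond order. Across the ring, at the transition state, N6-H6 is less advanced than C3-N6, and C3-H3 is further along than H3-H6 at the transition state. On average the four forming and breaking bonds stand at 48% of their change in bond order at the transition state. As to where that places the saddle point between the two sides, the blind forecast that the transition state would be late does not hold: the transition state is central.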